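Which bonds are made and which are broken in `C[C:9]1=[C:4](c2cccc(F)c2)[N:2](C)[C:3](=[O:1])[C:6]1=O>>C[C:9](/[C:4](c1cccc(F)c1)=[N:2]/C)=[C:6]=O.[C-:3]#[O+:1]`?

As drawn, from left to right, this step is a loss of carbon monoxide from a pyrrole-2,3-dione to an imidoylketene.

Two bonds break, N2-C3 and C3-C6, and the remaining changes are changes of bond order between atoms already joined. Start with the reactant, `C[C:9]1=[C:4](c2cccc(F)c2)[N:2](C)[C:3](=[O:1])[C:6]1=O`. Its five-membered ring runs through N2, C3, C6, C9 and C4. N2 bears a methyl group and is bonded to C3 and C4 in the ring. C3 carries O1 as a carbonyl oxygen. Its ring neighbour C6 carries a second carbonyl oxygen, which has no label. C9 bears a methyl group, and C4 bears a phenyl ring with fluorine in the meta position. The ring's one carbon-carbon double bond joins C9 and C4.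

Now the two products. The small one, `[C-:3]#[O+:1]`, is carbon monoxide, made up of C3 and O1 alone. C3-O1 rises to a triple bond, drawn with a negative formal charge on C3 and a positive one on O1. The other product, `C/[N:2]=[C:4](/[C:9](C)=[C:6]=O)c1cccc(F)c1`, is an open chain with N2 at one end and the oxygen of C6 at the other. N2-C4 rises to a double bond, and this carbon-nitrogen double bond is an imine. C9-C4 drops to a single bond. C6-C9 rises to a double bond, which leaves C6 with two double bonds, one to C9 and one to its oxygen.

Barriers are heights above the reactant at its lowest located minimum; one level serves throughout, B3LYP-D3(BJ)/def2-SVP, and the energies are electronic; nothing was optimised in a solvent model: the gas-phase geometries are kept, and the energy in such a model is computed on them as they are. This step has a barrier of 50.4 kcal/mol in the gas phase and one of 55.3 kcal/mol in a conductor-like polarizable continuum model of acetonitrile; that makes a shift of +4.9 kcal/mol. Looking at all 245 counted steps of this class, this change of medium moves the barrier by +5.1 kcal/mol in the median; +4.0 kcal/mol to +6.0 kcal/mol covers eight of ten steps; this step, itself counted, lies within that span. When a further step of the class is taken up, to get the barrier in the conductor-like model of acetonitrile, add 5.1 kcal/mol to the one in the gas phase; the margin on that is 1.1 kcal/mol, the span's greatest distance from the median; the margin is as wide as the shift scatters in the class and says nothing of a model's accuracy. This step's barrier by the rule is 50.4 kcal/mol plus 5.1 kcal/mol, which is 55.5 kcal/mol, and the calculation in the conductor-like model of acetonitrile has 55.3 kcal/mol, a distance of 0.2 kcal/mol, inside the margin; the barrier in the gas phase, left as it is, lies 4.9 kcal/mol from the value computed in the conductor-like model of acetonitrile.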